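`C[C:4]([CH:3]=[CH2:9])=[CH2:8].C[C:1]([N+](=O)[O-])=[CH2:6]`

Six carbons make the ring in which the bonds change: C9, C3, C4, C8, C1 and C6, four from one molecule and two from the other, and the transition state has this ring in the endo shape. The whole reaction, with its labels, is `C[C:4]([CH:3]=[CH2:9])=[CH2:8].C[C:1]([N+](=O)[O-])=[CH2:6]>>C[C:4]1=[CH:3][CH2:9][CH2:6][C@@:1](C)([N+](=O)[O-])[CH2:8]1`.

The four-carbon part is the diene `C=CC(=C)C`, labelled `C[C:4]([CH:3]=[CH2:9])=[CH2:8]`. Its chain runs C9, C3, C4, C8, with a double bond at each end of the chain and a single bond in the middle. C9 and C8 are methylene ends. C3 carries one hydrogen, and C4 carries a methyl group.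

The two-carbon part is the alkene `C=C(C)[N+](=O)[O-]`, labelled `C[C:1]([N+](=O)[O-])=[CH2:6]`. C6 is a methylene end. C1, at the other end of the double bond, carries a methyl group and a nitro group and has no hydrogen.

Now the bench chemist's arrow-pushing. The new bond C9-C6 forms between two methylene ends, and the new bond C8-C1 forms between the diene's other methylene end and the carbon with the nitro group. C6-C1 drops to a single bond, C9-C3 and C4-C8 each drop to a single bond, and C3-C4 rises to a double bond. No hydrogen moves and no atom leaves.

The product is the cyclohexene `CC1=CCC[C@@](C)([N+](=O)[O-])C1`, labelled `C[C:4]1=[CH:3][CH2:9][CH2:6][C@@:1](C)([N+](=O)[O-])[CH2:8]1`. Going round its six-membered ring, the carbons are C4, C3, C9, C6, C1 and C8. The methyl group from the diene stays on C4, now a ring carbon of the double bond, and C3 keeps its one hydrogen. C9 and C6 are neighbouring methylene groups in the ring. C1 now carries both the nitro group and its methyl group, and it is drawn with a defined configuration. The methylene group C8 lies between C1 and C4.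

As drawn, this reaction is a Diels-Alder reaction; a card of that class is counted over 43 such reactions that we have computed ourselves, each with a path that joins its two ends; all of them are computed here along the path that puts the dienophile's carbonyl, cyano or nitro group endo (under the diene, towards its two inner carbons) and places the carbon that bears it 1,3 to the diene's substituted carbon on the new ring, and pair a 2-substituted open-chain diene with a 1,1-disubstituted alkene. At ωB97M-V/def2-TZVP//B3LYP-D3(BJ)/def2-SVP in the gas phase, all energies are electronic; a barrier counts from the separated molecules. The card's median barrier is 16.9 kcal/mol, and eight of ten of its barriers lie between 14.4 kcal/mol and 19.2 kcal/mol. How far such an estimate carries, the members show: left out in turn and given the median of the others, they are missed by 1.6 kcal/mol on the mean; for 63% of them the estimate lies within two kcal/mol. Left out in its turn, this reaction is given 16.9 kcal/mol. Computed for this reaction itself, the barrier is 17.3 kcal/mol. Against the card's middle eight tenths this barrier lies inside the span. The estimate missed by 0.4 kcal/mol, too low; that is smaller than the card's mean error of 1.6 kcal/mol. At the saddle point, C9-C6: between 1.98 Å and 2.11 Å in eight of ten of the card's reactions, 2.04 Å by the card's estimate, 2.08 Å in the calculation; C8-C1: between 2.44 Å and 2.68 Å in eight of ten of the card's reactions, 2.56 Å by the card's estimate, 2.50 Å in the calculation. As judged by how far its bonds have changed, the saddle point is early.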